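The groups on and next to the reacting atoms can be read straight off the reaction as drawn: `C[S@:3](=[O:5])[CH2:4]/[CH:8]=[CH:6]/c1cc(F)cc(F)c1>>C[S:3][O:5][C@H:6](c1cc(F)cc(F)c1)[CH:8]=[CH2:4]`. As drawn, from left to right, this step is a [2,3]-sigmatropic rearrangement of an allylic sulfoxide or selenoxide (the Mislow-Evans type).

The reactant is a neutral sulfoxide. Sulfur S3 carries a methyl group, the oxygen O5 and the methylene carbon C4, and the drawing gives S3 a defined configuration. C4 is joined to C8, and C8 is joined by a double bond, drawn trans, to C6. C8 and C6 each bear one hydrogen. C6 also bears an aryl group, a phenyl ring with two fluorine atoms, each meta to the point where the ring joins C6. The methyl group and the aryl ring stand at the two ends of the reacting stretch, on S3 and on C6, and neither has a bond that changes.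

One bond forms: C6-O5, between the oxygen on sulfur and the carbon that bears the aryl ring. One bond breaks: C4-S3, which takes the sulfur off the methylene carbon. Three others change order. C8-C4 rises to a double bond, C6-C8 drops to a single bond, and S3-O5 drops to a single bond. At the saddle point the reacting atoms S3, O5, C6, C8 and C4 form a ring of five atoms.

The product is a sulfenate ester. Its C6 is a stereocentre, drawn with a defined configuration, and bears hydrogen, the aryl ring, O5 and a vinyl group that ends in C4 as a terminal methylene. S3 now holds the methyl group and O5.

Counted from the reactant at its lowest located minimum: electronic energies, gas phase, geometries from B3LYP-D3(BJ)/def2-SVP throughout. This step's barrier reads 12.3 kcal/mol at B3LYP-D3(BJ)/def2-SVP and 25.3 kcal/mol at ωB97M-V/def2-TZVP, a move by +13.0 kcal/mol. That move has a median of +12.1 kcal/mol in its class (99 steps computed alike) and runs from +7.3 kcal/mol to +13.6 kcal/mol in eight of ten: this step lies inside that span. A next step of this class computed alike: its barrier at B3LYP-D3(BJ)/def2-SVP plus the class's median, give or take 4.8 kcal/mol, is what to expect at ωB97M-V/def2-TZVP: it held in eight of ten or more of these steps. This step's own sum, 24.4 kcal/mol, misses its barrier at ωB97M-V/def2-TZVP by 0.9 kcal/mol: within the allowance; without the median added the miss is 13.0 kcal/mol; this step is itself among the 99 steps counted.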